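The step as drawn is `c1ccc2cc(C[N:6](C3CNC3)C3CCCC3)ccc2c1.[CH3:5][Cl:4]>>c1ccc2cc(C[N@@+:6](C3CCCC3)(C3CNC3)[CH3:5])ccc2c1.[Cl-:4]`. N6 carries three carbon groups. One is a methylene linked to a naphthalene ring system, one a cyclopentyl ring, and one a four-membered ring that holds a second nitrogen. C5 carries three hydrogens and Cl4. In the product N6 bears four carbon groups and a formal positive charge, and chloride carries the negative charge. N6-C5 forms and C5-Cl4 breaks. What happens here is a halide displacement at carbon by a tertiary amine.

How high is the barrier of this step? And is that one number, or does the answer change with the kind of energy and with the zero of the count?

For the energies here, counting starts at the separate molecules, with gas-phase electronic energy, except where stated. Energies and structures were obtained with OrbMol v2, a neural network potential. The saddle point of this step comes out with a barrier of 27.8 kcal/mol, in electronic energy, above the isolated molecules. The barrier rests on a single starting conformer.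

What happens to that figure when the bare electronic energy gives way to free energy? The low modes are treated after Grimme: the entropy of each vibration lies between that of a harmonic oscillator and that of a free rotor, closer to the rotor the softer the vibration, while zero-point energy and enthalpy stay harmonic. On the scale of free energy (low modes treated after Grimme, at 298 K and 1 atm), the barrier counted from the separated molecules stands 14.0 kcal/mol above its value in electronic energy. The same saddle point then stands at a barrier of 41.8 kcal/mol, in free energy, above the separated molecules.

Which zero does the count use? The substrate and the chloromethane offer two: each molecule on its own, or the two partners joined in one structure. Counting from the complex of both partners instead of the separate molecules puts 5.8 kcal/mol on the electronic barrier. The calculation places the saddle point at a barrier of 33.6 kcal/mol, in electronic energy, above the complex of the two partners. The free-energy counterpart is a barrier of 35.9 kcal/mol, in free energy, above the complex of both partners. The potential was trained to match ωB97M-V/def2-TZVPD.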